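The bonds I have to make stand in `Clc1ccc([N:6]=[N+:8]=[N-:4])cc1.C[C:3]#[C:9]c1ccco1>>C[c:3]1[n:4][n:8][n:6](-c2ccc(Cl)cc2)[c:9]1-c1ccco1`: N6-C9 and N4-C3. Two bonds form, and no atom leaves either molecule. I read the atoms off the drawing. N6 carries the chlorinated benzene ring, N8 stands in the middle of the azide chain, and N4 is its free end. C9 carries the furan ring and C3 carries the methyl group. So N6 joins the carbon with the furan ring, and N4 joins the carbon with the methyl group. N4, N8, N6, C9 and C3 make up a five-membered ring in the product.

The step drawn here, read from left to right, is a 1,3-dipolar cycloaddition of an azide to an alkyne.

I now need the height of the saddle point between these two sides. The saddle point and the minima on both sides were optimised at B3LYP-D3(BJ)/def2-SVP. That is the geometry's own level. Every other level here is a single point on those structures. How far does the barrier differ from one level to the next? What does the dispersion term do to it? And what happens to the reaction energy? I settle the convention before I touch a number. Energies are given in electronic energy at B3LYP-D3(BJ)/def2-SVP in the gas phase and a barrier is counted from the separated molecules, unless something else is named.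

I begin with the shifts, and I begin with the dispersion term, since that is the one thing separating two of the names. At B3LYP-D3(BJ)/def2-SVP, in electronic energy, the D3(BJ) dispersion term lowers the barrier, counted from the separated molecules, by 8.4 kcal/mol.

I stay with the same basis set and turn to the next name. With B3LYP-D3(BJ)/def2-SVP as the reference, PBE0-D3(BJ)/def2-SVP//B3LYP-D3(BJ)/def2-SVP moves the barrier, counted from the separated molecules, by no more than 0.4 kcal/mol, in electronic energy in the gas phase: the two values count as about the same.

Still on that basis set, I take the next name. With B3LYP-D3(BJ)/def2-SVP as the reference, ωB97X-D/def2-SVP//B3LYP-D3(BJ)/def2-SVP gives a barrier, counted from the separated molecules, that is 4.6 kcal/mol higher, in electronic energy in the gas phase.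

Now I leave that basis set as well. With B3LYP-D3(BJ)/def2-SVP as the reference, M06-2X/6-311+G(d,p)//B3LYP-D3(BJ)/def2-SVP gives a barrier, counted from the separated molecules, that is 6.2 kcal/mol higher, in electronic energy in the gas phase.

Now the barriers themselves, in the same order. The geometry's own level puts the saddle point at a 13.6 kcal/mol barrier at B3LYP-D3(BJ)/def2-SVP in the gas phase, in electronic energy, above the separated molecules. With the dispersion term taken away, I read a 22.0 kcal/mol barrier at B3LYP/def2-SVP//B3LYP-D3(BJ)/def2-SVP in the gas phase, in electronic energy, above the separated molecules. The next single point brings a 14.0 kcal/mol barrier at PBE0-D3(BJ)/def2-SVP//B3LYP-D3(BJ)/def2-SVP in the gas phase, in electronic energy, above the separated molecules. Then I write down an 18.2 kcal/mol barrier at ωB97X-D/def2-SVP//B3LYP-D3(BJ)/def2-SVP in the gas phase, in electronic energy, above the separated molecules. The final single point, with its own basis set, brings a 19.8 kcal/mol barrier at M06-2X/6-311+G(d,p)//B3LYP-D3(BJ)/def2-SVP in the gas phase, in electronic energy, above the separated molecules.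

Now the product side, with the two reactants on one hand and the closed ring on the other. I keep the same order of levels. The geometry's own level yields a reaction energy of -68.2 kcal/mol at B3LYP-D3(BJ)/def2-SVP in the gas phase, in electronic energy, between the separate, relaxed molecules of the two sides. Next I note a reaction energy of -58.9 kcal/mol at B3LYP/def2-SVP//B3LYP-D3(BJ)/def2-SVP in the gas phase, in electronic energy, between the separate, relaxed molecules of the two sides. The following name brings a reaction energy of -76.8 kcal/mol at PBE0-D3(BJ)/def2-SVP//B3LYP-D3(BJ)/def2-SVP in the gas phase, in electronic energy, between the separate, relaxed molecules of the two sides. Then comes a reaction energy of -75.3 kcal/mol at ωB97X-D/def2-SVP//B3LYP-D3(BJ)/def2-SVP in the gas phase, in electronic energy, between the separate, relaxed molecules of the two sides. I close the list with a reaction energy of -68.5 kcal/mol at M06-2X/6-311+G(d,p)//B3LYP-D3(BJ)/def2-SVP in the gas phase, in electronic energy, between the separate, relaxed molecules of the two sides.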